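In `C[C:2]#[N+:4][N-:5]/[C:7](C)=[N:9]/Cc1ccccc1>>C[c:2]1[n:4][n:5][c:7](C)[n:9]1Cc1ccccc1` the bond to be made is C2-N9, and no bond is to be broken. The step drawn here, read from left to right, is a ring closure of an N-imidoyl nitrile imine to a 4H-1,2,4-triazole. The reactant is an open chain. C2 carries a methyl group and is triple-bonded to N4, which bears a formal positive charge. N4 is bonded to N5, which bears a formal negative charge. N5 is singly bonded to C7, the imidoyl carbon, which carries the other methyl group and is double-bonded to N9. N9 has a benzyl group on it, joined through the methylene carbon, and in the reactant it has no bond to C2. The product is a neutral five-membered ring of C2, N4, N5, C7 and N9, with no formal charges. The new bond C2-N9 closes this ring, and N9 has three neighbours in the product: C2, C7 and the methylene carbon. Written with localised bonds, the ring shows three further changes. N5-C7 rises to a double bond. C7-N9 drops to a single bond. The triple bond C2-N4 becomes a ring double bond. N4 and N5 each have two ring neighbours and carry no substituent. One set of geometries, optimised at B3LYP-D3(BJ)/def2-SVP, serves both levels; by reaction energy is meant the difference between the reactant and the product, each at its lowest located minimum; the energies are electronic, in the gas phase. At M06-2X/def2-TZVP this step's reaction energy is -60.9 kcal/mol; at ωB97M-V/def2-TZVP it is -64.5 kcal/mol; that is a shift of -3.6 kcal/mol. Within the class, over 33 counted steps, shifts run from -4.3 kcal/mol to -3.4 kcal/mol in eight cases of ten, with a median of -3.8 kcal/mol; this step, one of those counted, lies inside that span. As to a further step of the class, the reaction energy at ωB97M-V/def2-TZVP is estimated as the one at M06-2X/def2-TZVP less 3.8 kcal/mol, give or take 0.5 kcal/mol (how far the span above reaches from its median); it is the shift's spread that the margin measures: how near either level comes to the true value is another matter. For this step the rule yields -60.9 kcal/mol less 3.8 kcal/mol, that is -64.7 kcal/mol; the calculation at ωB97M-V/def2-TZVP has -64.5 kcal/mol; 0.2 kcal/mol apart, inside the margin.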